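Let us start with what the drawing tells us. In `C/[CH:9]=[CH:3]\O` the alkene carbons are C9 and C3; C9 carries a methyl group and C3 carries a hydroxyl group. In `N[CH:6]=[O:1]` the carbonyl carbon C6 bears an amino group and is doubly bonded to O1. The product `C[C@@H:9]1[C@H:6](N)[O:1][C@@H:3]1O` is a ring of three carbons and one oxygen, with the methyl, amino and hydroxyl groups each still on its own carbon.

We read off the bonds next. C9-C6 forms and C3-O1 forms. C3-C9 drops to a single bond, and C6-O1 drops to a single bond. At the saddle point the reacting atoms C9, C6, O1 and C3 make a ring of four atoms.

Now the question we want on the board: how high is this saddle point above the two molecules, and how does the answer depend on the level that we ask? Here we fix our convention: the level is B3LYP-D3(BJ)/def2-SVP in the gas phase and the energies are given in electronic energy, unless something else is named; a barrier is counted from the separated molecules.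

We begin with the level at which the geometries were optimised, where the calculation finds a barrier in electronic energy above the separated molecules at B3LYP-D3(BJ)/def2-SVP in the gas phase that comes to 46.6 kcal/mol. What does the dispersion term contribute to that? We take the same geometries and leave the term out, and we get a barrier in electronic energy above the separated molecules at B3LYP/def2-SVP//B3LYP-D3(BJ)/def2-SVP in the gas phase that comes to 51.7 kcal/mol. Written as a difference, at B3LYP-D3(BJ)/def2-SVP, in electronic energy, the D3(BJ) dispersion term lowers the barrier, counted from the separated molecules, by 5.1 kcal/mol.

Then we turn to the remaining level, again as single points on those geometries, and the result is a barrier in electronic energy above the separated molecules at M06-2X/def2-TZVP//B3LYP-D3(BJ)/def2-SVP in the gas phase that comes to 49.2 kcal/mol. Against the geometry's own level, going from B3LYP-D3(BJ)/def2-SVP to M06-2X/def2-TZVP//B3LYP-D3(BJ)/def2-SVP, in electronic energy in the gas phase, raises the barrier, counted from the separated molecules, by 2.6 kcal/mol.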